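`COC(=O)[C:1]#[N+:2][N-:6]C.C[C@@H](CC#N)[CH:4]=[O:9]`

How high is the climb that joins this carbonyl group to the three-atom chain C1, N2, N6? I start from the drawing: `COC(=O)[C:1]#[N+:2][N-:6]C.C[C@@H](CC#N)[CH:4]=[O:9]>>COC(=O)[C:1]1=[N:2][N:6](C)[C@@H:4]([C@@H](C)CC#N)[O:9]1`. The step drawn here, read from left to right, is a 1,3-dipolar cycloaddition of a nitrile imine to a carbonyl group. Partner A is `C[N-:6][N+:2]#[C:1]C(=O)OC`, which bears C1, N2 and N6, and partner B is `C[C@H]([CH:4]=[O:9])CC#N`, which bears C4 and O9.

I list the changes. C1 and N6 are the two ends of partner A. C4 and O9 are the two atoms of the carbonyl group of partner B. Two bonds form: C1-O9 and N6-C4. They close a five-membered ring of C1, N2, N6, C4 and O9. O9-C4 drops to a single bond. C1-N2 is drawn triple on the left and double on the right.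

Now the neighbours. C1 carries the ester group and N6 carries a methyl group. C4 carries a hydrogen and a branched chain that ends in the cyano group. I have my open questions. How far have the new bonds come at the saddle point? Which partner gives up charge? What does the bending cost?

I go to the saddle point, where the reacting atoms form a ring of five. The optimised structure has C1-O9 at 2.09 Å and N6-C4 at 2.09 Å at the transition state. I need the end of the road for scale: the ring closes with C1-O9 at 1.37 Å at the product end of the path and N6-C4 at 1.47 Å. The charges are IAO charges and the bond orders are of Wiberg's kind, in the IAO basis, at B3LYP-D3(BJ)/def2-SVP. C1-O9 has covered 25% of the way to its product bond order at the transition state, and N6-C4 has covered 33% of the way to its product bond order. The carbonyl bond stands at a bond order of 1.57 for O9-C4. Inside partner A, I find a bond order of 2.00 for C1-N2 and a bond order of 1.46 for N6-N2. This is an early transition state, and the path has a single stage. The calculation assigns the step a synchronicity of 0.86 at the transition state.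

Which way does charge move? Partner A has given up 0.15 e of charge at the transition state, and partner B has taken up 0.15 e of charge at the transition state. On the orbital side, the gap from the HOMO of partner B to the LUMO of partner A at B3LYP-D3(BJ)/def2-SVP, 6.2 eV, is larger than the gap from the HOMO of partner A to the LUMO of partner B at B3LYP-D3(BJ)/def2-SVP, 5.3 eV.

Now I turn to energies. Here the level is ωB97M-V/def2-TZVP//B3LYP-D3(BJ)/def2-SVP in the gas phase, energies are told in electronic energy with zero-point energy and a barrier is measured from the complex of the two partners, save where something else is named. For the bending, the electronic distortion energy of partner B at B3LYP-D3(BJ)/def2-SVP in the gas phase, 7.7 kcal/mol, is smaller than that of partner A, 16.3 kcal/mol. The saddle point also carries an electronic interaction energy of -24.1 kcal/mol between the two distorted partners at the transition state at B3LYP-D3(BJ)/def2-SVP in the gas phase.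

Back to my opening question. The step needs a barrier of 12.2 kcal/mol in electronic energy with zero-point energy above the complex of the two partners at ωB97M-V/def2-TZVP//B3LYP-D3(BJ)/def2-SVP in the gas phase. It ends with a -45.4 kcal/mol reaction energy in electronic energy with zero-point energy between the minima at the two ends of the path at ωB97M-V/def2-TZVP//B3LYP-D3(BJ)/def2-SVP in the gas phase.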